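The acetyl member: `CC(=O)[N-:1]/[N+:2](C)=[N:4]/C.c1cc([C:5]#[CH:7])co1>>CC(=O)[N:1]1[N:2](C)[N:4](C)[CH:7]=[C:5]1c1ccoc1`. The trifluoroacetyl member: `C/[N:4]=[N+:2](\C)[N-:1]C(=O)C(F)(F)F.c1cc([C:5]#[CH:7])co1>>C[N:4]1[N:2](C)[N:1](C(=O)C(F)(F)F)[C:5](c2ccoc2)=[CH:7]1`. The two reactions drawn here belong to one class: read from left to right, each is a 1,3-dipolar cycloaddition of an azimine to an alkyne.

The one change between the two structures sits on N1: the acetyl member carries an acetyl group there, the trifluoroacetyl member a trifluoroacetyl group, with three fluorines in place of the three methyl hydrogens. Worth remembering: N1 is itself a reacting atom, and the changed group hangs directly on it. The carbonyl carbon is bonded to N1, and the fluorines stand on the carbon beyond that one.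

Everything else is common to both. The nitrogen chain runs N1, N2, N4: N1 bears the formal negative charge, N2 bears the formal positive charge and a methyl group, and N4, double-bonded to N2, has a methyl group of its own. The alkyne partner is a furan with an ethynyl group on a beta carbon of the ring: C5 is the alkyne carbon bonded to the ring, and C7 is the terminal carbon with its hydrogen.

Two bonds form, N4-C7 and N1-C5, and no bond breaks as drawn. In the same step N4-N2 drops to a single bond and C7-C5 goes from triple to double. Each product is a neutral five-membered ring of N1, N2, N4, C7 and C5, with three nitrogens in a row and a carbon-carbon double bond. C5 carries the furan ring, C7 keeps its hydrogen, N2 and N4 keep their methyl groups, and N1 keeps the group that tells the two members apart.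

For either member a barrier is the height above the separated molecules; each structure is optimised at B3LYP-D3(BJ)/def2-SVP, and the harmonic frequencies are computed on it at the same level; no lower barrier is named where the two lie within 1.0 kcal/mol; the numbers compared are barriers at B3LYP-D3(BJ)/def2-SVP in the gas phase; a free energy here means 298.15 K and an ideal gas at 1 atm for every molecule; at the saddle point the two molecules move as one: of two molecules' translation and rotation only one molecule's is left, and the free energy counts that loss where the electronic energy does not. In electronic energy the barrier is 7.6 kcal/mol for the acetyl member and 6.7 kcal/mol for the trifluoroacetyl member; the gap, 0.9 kcal/mol, is too close to call. In free energy one finds a barrier of 22.1 kcal/mol for the acetyl member and of 21.0 kcal/mol for the trifluoroacetyl member: the trifluoroacetyl member has the lower one, by 1.1 kcal/mol. Between electronic energy and free energy the two barriers move by +14.5 kcal/mol (the acetyl member) and +14.3 kcal/mol (the trifluoroacetyl member); with its sign, as the trifluoroacetyl member's barrier less the acetyl member's, the gap reads -0.9 kcal/mol and then -1.1 kcal/mol: a move of 0.2 kcal/mol. With 532 pairs of 359 reactions of this class counted, barriers move by 13.1 kcal/mol in the median, gaps by 0.5 kcal/mol, each taken without its sign; in eight of ten pairs the gap moves by 1.0 kcal/mol at most; where the gap is called in electronic energy, in 355 pairs, the order holds in free energy in 315, turns in 1 and is too close to call in 39; this pair is among those counted. As for a further pair of this class, the gap in free energy is estimated as the gap in electronic energy, plus or minus 1.0 kcal/mol in eight cases of ten; the barriers themselves move at least twice as far: 13.1 kcal/mol in the median against 0.5 kcal/mol; these numbers are on the change of the kind of energy alone, not on how true the harmonic treatment is. With 0.2 kcal/mol, the move of this pair's gap lies within the 1.0 kcal/mol that eight of ten keep; in electronic energy the two are too close to call; in free energy the trifluoroacetyl member has the lower barrier.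

How often such an estimate holds was counted on some computed cases of the class; for further cases it may hold less often.

On the same geometries the more reliable ωB97M-V/def2-TZVP gives electronic barriers of 15.7 kcal/mol for the acetyl member and 15.8 kcal/mol for the trifluoroacetyl member. In free energy, by the same corrections as above, they become 30.2 kcal/mol for the acetyl member and 30.1 kcal/mol for the trifluoroacetyl member, so there the two barriers are too close to rank.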